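The bonds to be made in `CC(=O)O/[CH:3]=[CH:9]/[CH:5]=[CH2:6].Clc1ccccc1[CH:7]=[O:8]>>CC(=O)O[C@H:3]1[CH:9]=[CH:5][CH2:6][O:8][C@@H:7]1c1ccccc1Cl` are C3-C7 and C6-O8. C7-O8 drops to a single bond, C3-C9 drops to a single bond, C5-C6 drops to a single bond, and C9-C5 rises to a double bond. As drawn, from left to right, this step is a hetero-Diels-Alder reaction of a diene with a heterodienophile. C3 carries the ester oxygen and C7 carries the chlorinated benzene ring. In the drawn product, C3, C9, C5, C6, O8 and C7 make up a six-membered ring.

The saddle point and the minima on both sides were optimised at B3LYP-D3(BJ)/def2-SVP in the gas phase. At the saddle point the reacting atoms form a ring of six atoms, and the transition state is exo. Every other level enters as a single point on those geometries. Two questions stand open. What barrier and what reaction energy does each level give? How far does each barrier lie from the value at the level of the geometries?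

Energies are given in electronic energy at B3LYP-D3(BJ)/def2-SVP in the gas phase and a barrier is counted from the separated molecules, unless something else is named. Starting there, the calculation finds a barrier of 17.9 kcal/mol in electronic energy above the separated molecules at B3LYP-D3(BJ)/def2-SVP in the gas phase. The step as a whole carries a reaction energy of -23.2 kcal/mol in electronic energy between the separate, relaxed molecules of the two sides at B3LYP-D3(BJ)/def2-SVP in the gas phase.

The single points begin with B3LYP/6-31G(d). Here the calculation yields a barrier of 32.1 kcal/mol in electronic energy above the separated molecules at B3LYP/6-31G(d)//B3LYP-D3(BJ)/def2-SVP in the gas phase. For the step as a whole, this single point gives a reaction energy of -11.9 kcal/mol in electronic energy between the separate, relaxed molecules of the two sides at B3LYP/6-31G(d)//B3LYP-D3(BJ)/def2-SVP in the gas phase. Set against B3LYP-D3(BJ)/def2-SVP, B3LYP/6-31G(d)//B3LYP-D3(BJ)/def2-SVP raises the barrier, counted from the separated molecules, by 14.2 kcal/mol; both barriers are in electronic energy in the gas phase.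

Next in line is B3LYP-D3(BJ)/6-31G(d), which has the same basis set. Its single point returns a barrier of 18.1 kcal/mol in electronic energy above the separated molecules at B3LYP-D3(BJ)/6-31G(d)//B3LYP-D3(BJ)/def2-SVP in the gas phase. The overall step then stands at a reaction energy of -22.8 kcal/mol in electronic energy between the separate, relaxed molecules of the two sides at B3LYP-D3(BJ)/6-31G(d)//B3LYP-D3(BJ)/def2-SVP in the gas phase. Set against B3LYP-D3(BJ)/def2-SVP, B3LYP-D3(BJ)/6-31G(d)//B3LYP-D3(BJ)/def2-SVP moves the barrier, counted from the separated molecules, by 0.2 kcal/mol: the two values count as about the same; both barriers are in electronic energy in the gas phase.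

Another functional enters with PBE0-D3(BJ)/def2-TZVP. The saddle point now lies at a barrier of 20.7 kcal/mol in electronic energy above the separated molecules at PBE0-D3(BJ)/def2-TZVP//B3LYP-D3(BJ)/def2-SVP in the gas phase. The two sides of the step are separated by a reaction energy of -25.6 kcal/mol in electronic energy between the separate, relaxed molecules of the two sides at PBE0-D3(BJ)/def2-TZVP//B3LYP-D3(BJ)/def2-SVP in the gas phase. Set against B3LYP-D3(BJ)/def2-SVP, PBE0-D3(BJ)/def2-TZVP//B3LYP-D3(BJ)/def2-SVP raises the barrier, counted from the separated molecules, by 2.8 kcal/mol; both barriers are in electronic energy in the gas phase.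

The remaining two levels share one functional and differ in basis set. The first of them gives a barrier of 25.5 kcal/mol in electronic energy above the separated molecules at ωB97X-D/6-311+G(d,p)//B3LYP-D3(BJ)/def2-SVP in the gas phase, and the overall step comes to a reaction energy of -24.2 kcal/mol in electronic energy between the separate, relaxed molecules of the two sides at ωB97X-D/6-311+G(d,p)//B3LYP-D3(BJ)/def2-SVP in the gas phase. Set against B3LYP-D3(BJ)/def2-SVP, ωB97X-D/6-311+G(d,p)//B3LYP-D3(BJ)/def2-SVP raises the barrier, counted from the separated molecules, by 7.6 kcal/mol; both barriers are in electronic energy in the gas phase. The second gives a barrier of 27.5 kcal/mol in electronic energy above the separated molecules at ωB97X-D/def2-TZVP//B3LYP-D3(BJ)/def2-SVP in the gas phase, and the overall step comes to a reaction energy of -22.3 kcal/mol in electronic energy between the separate, relaxed molecules of the two sides at ωB97X-D/def2-TZVP//B3LYP-D3(BJ)/def2-SVP in the gas phase. Set against B3LYP-D3(BJ)/def2-SVP, ωB97X-D/def2-TZVP//B3LYP-D3(BJ)/def2-SVP raises the barrier, counted from the separated molecules, by 9.6 kcal/mol; both barriers are in electronic energy in the gas phase.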